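Let us put the two reactants side by side on the board. The methyl member is `C/[N:3]=[C:5](\O)[CH:4](O)[C:1]#N` and the hydrogen member is `[H]/[N:3]=[C:5](\O)[CH:4](O)[C:1]#N`. In both, C4 carries a hydroxyl group, a hydrogen and the cyano carbon C1. C5 next to it carries the second hydroxyl group and is doubly bonded to N3. The products are `C[N:3]([C:1]#N)/[C:5](O)=[CH:4]/O` and `N#[C:1][NH:3]/[C:5](O)=[CH:4]/O`. Reading reactant against product, C4-C1 breaks and N3-C1 forms. C4-C5 rises to a double bond, and C5-N3 drops to a single bond. The reacting atoms C1, C4, C5 and N3 form a ring of four atoms at the saddle point. The one thing we change is the group on N3, methyl or hydrogen. That group sits directly on an atom that receives a new bond.

What would one say from the structures alone? The forecaster reasoned that a methyl group on nitrogen should push electron density toward it and raise the lone pair that would have to reach for the cyano carbon. It also expected the methyl group to steady positive charge that would spread onto nitrogen as the old carbon-carbon bond loosens. Against this the forecaster thought the extra group on nitrogen would cost something, but that the cost should be minor for a slender, linear cyano group. The forecaster concluded that the methyl member should have the lower barrier, and it expected the margin to be narrow.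

Now we need energies, and one convention covers them: what follows is electronic energy at B3LYP-D3/TZVP in the gas phase wherever nothing else is named, with each barrier counted from the reactant as the data set optimised it on its own. The energies are the RGD1 data set's own, at B3LYP-D3/TZVP; the set assigned each saddle point to its reaction with a trained classifier and reports no path followed from any of them at a DFT level; bond orders and charges are ours, at B3LYP-D3(BJ)/def2-SVP on the data set's geometries. On the two barriers: the blind forecast that the methyl member would have the lower barrier holds: the barrier in electronic energy at B3LYP-D3/TZVP in the gas phase (above the reactant as the data set optimised it on its own) for the hydrogen member, 68.5 kcal/mol, is higher than that for the methyl member, 56.8 kcal/mol. The calculation gives the difference directly: the barrier in electronic energy at B3LYP-D3/TZVP in the gas phase (above the reactant as the data set optimised it on its own) of the methyl member lies 11.7 kcal/mol below that of the hydrogen member. On the size of that gap: the blind forecast of 2.0 kcal/mol for the gap by which the methyl member would lie below the other, both barriers taken in electronic energy at B3LYP-D3/TZVP in the gas phase (above the reactant as the data set optimised it on its own), came out 9.7 kcal/mol too small.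

Next we look at the two saddle points, and we fix our terms for that: by bond order is meant the Wiberg bond order in the IAO basis, by charge the IAO charge, at B3LYP-D3(BJ)/def2-SVP on the data set's geometries. The varied group stands on N3. The bond we ask about next is N3-C1, set against C4-C1. In the calculation, at the transition state of the methyl member, N3-C1 is further along than C4-C1, and at the transition state of the hydrogen member, C4-C1 is less advanced than N3-C1. On the position of the saddle point between the two sides, the transition state is late in both members. Several descriptors can be taken in one go: the two members are about the same in the mean share of their change in bond order that the two forming and breaking bonds have made, the charge on C1, the charge on C4 and the synchronicity, all at the transition state. Then comes the atom that bears the varied group, where the calculation finds that the charge on N3 at the transition state of the hydrogen member, -0.26 e, is more negative than that at the transition state of the methyl member, -0.10 e. What remains is the product side, where the calculation gives that the reaction energy in electronic energy at B3LYP-D3/TZVP in the gas phase (between the molecules of the two sides, each as the data set optimised it on its own) for the methyl member, 8.6 kcal/mol, is lower than that for the hydrogen member, 14.3 kcal/mol.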